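`c1c(OC[CH:6]=[CH2:9])[c:8]c(c(c1)O)C1SC[C@@](C)(N=1)C(=O)O`

Two bonds concern you in this reaction, C9-C8 and C9-C6: `c1c(OC[CH:6]=[CH2:9])[c:8]c(c(c1)O)C1SC[C@@](C)(N=1)C(=O)O>>c1c(O)c(C2=N[C@@](CS2)(C)C(=O)O)[c:8]2[CH2:9][CH:6]COc2c1`. C9-C8 forms, and C9-C6 becomes single; the drawing marks no bond as breaking. As drawn, the step is an attack of an aryl radical on an allyl group that closes a six-membered ring.

What sits on the reacting atoms? C8 belongs to the benzene ring, and as drawn it carries the unpaired electron and no hydrogen. One ring neighbour of C8 bears the allyl oxygen, and the other bears the ring with sulfur and nitrogen. C9 is the terminal methylene of the allyl group. Its partner C6 is joined to the methylene on the oxygen. In the product, C9 is bonded to C8, and the unpaired electron stands on C6.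

So you have four questions. How far apart are C9 and C8 in the transition state? How long is C9-C6 there? How high is the barrier? And where does the step end?

Take the forming bond. The computation yields C9-C8 of length 2.36 Å at the saddle point, and then a C9-C8 distance of 1.51 Å at the end of the path.

And C9-C6? Set the three structures side by side and you find a C9-C6 length of 1.32 Å at the path's start, a C9-C6 distance of 1.34 Å at the saddle and a C9-C6 distance of 1.48 Å at the path's end.

Now to the energies, with one convention: gas-phase free energy (298 K and 1 atm, low modes treated after Grimme) is meant, counted from the starting minimum. OrbMol v2 (a neural network potential) gave energies and coordinates.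

How high is the climb? This step has a barrier of 4.5 kcal/mol. One starting conformer underlies the barrier.

And the balance of the step? It comes out with a -37.8 kcal/mol reaction energy, from one end of the path to the other. The potential stands in for ωB97M-V with def2-TZVPD.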